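`C[C:9]1=[N+:8]([O-:4])CCC1.C[C:5](CO)=[CH2:3]`

Five reacting atoms make up the ring in which the bonds change: C9, N8, O4, C3 and C5. The reaction as drawn is `C[C:9]1=[N+:8]([O-:4])CCC1.C[C:5](CO)=[CH2:3]>>C[C@@:9]12CCC[N:8]1[O:4][CH2:3][C@:5]2(C)CO`. The step drawn here, read from left to right, is a 1,3-dipolar cycloaddition of a nitrone to an alkene.

Check the drawing atom by atom and accept nothing unread. The nitrone `C[C:9]1=[N+:8]([O-:4])CCC1` supplies C9, N8 and O4. C9 carries a methyl group and a double bond to N8; N8 carries the formal positive charge and O4 the formal negative one. Three methylene groups link C9 to N8, and that closes a five-membered ring. The alkene `[CH2:3]=[C:5](C)CO` supplies C3, its methylene end, and C5, which carries a methyl group and a hydroxymethyl group.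

Two bonds form: C9-C5 and O4-C3. C9-N8 drops to a single bond, and C5-C3 drops to a single bond. N8 stays joined to O4, and the product `C[C@:5]1(CO)[CH2:3][O:4][N:8]2CCC[C@:9]21C` is drawn with no formal charges. It holds two five-membered rings that share N8 and C9, and both C9 and C5 now carry four different groups. The path followed here is exo, with the methyl group on C5 as the reference group.

All of that is bookkeeping on a drawing, and a drawing names neither a distance nor a height. Those have to come from the calculation. The setting, unless another is named: electronic energy, B3LYP-D3(BJ)/def2-SVP, the gas phase, with a barrier measured from the complex of the two partners. The bond orders are of Wiberg's kind, in the IAO basis and the charges are IAO charges.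

How far apart do C9 and C5 stand, and O4 and C3, at the opening of the stretch in which the bonds change? At 2% of the stretch of the path in which the bonds change, the electronic energy at B3LYP-D3(BJ)/def2-SVP in the gas phase is 7.5 kcal/mol above the complex of the two partners, with C9-C5 at 2.81 Å (bond order 0.04), O4-C3 at 2.48 Å (0.07).

Where, then, does the transition state lie? The transition state lies at 55% of the stretch of the path in which the bonds change.

And how high is the barrier at that saddle point? The calculation gives a 21.8 kcal/mol barrier in electronic energy above the complex of the two partners at B3LYP-D3(BJ)/def2-SVP in the gas phase. Beside it stands a 24.9 kcal/mol barrier in electronic energy above the complex of the two partners at ωB97M-V/def2-TZVP//B3LYP-D3(BJ)/def2-SVP in the gas phase.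

A sceptic asks what a place on the path is worth: does it make this transition state early or late? Early or late is judged here by the bond orders: on average the two forming bonds have come 45% of their way at the transition state (early under 40%, late over 60%), which makes it central; the place on the way, in per cent of the stretch, is a second measure. Along the path the bonds change in one stage.

What do C9-C5 and O4-C3 look like on the far side of the saddle point? At 77% of the stretch of the path in which the bonds change, the electronic energy at B3LYP-D3(BJ)/def2-SVP in the gas phase is 14.1 kcal/mol above the complex of the two partners, with C9-C5 at 1.99 Å (bond order 0.68), O4-C3 at 1.70 Å (0.75).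

Careful: the path goes on beyond the point at 77% of that stretch: the energy there is still 23.6 kcal/mol above the minimum at the product end of the path. The step as a whole comes with a -9.5 kcal/mol reaction energy in electronic energy between the minima at the two ends of the path at B3LYP-D3(BJ)/def2-SVP in the gas phase.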